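`COC(=O)CC[C:2](=[O:6])[CH2:9][SiH3:5]>>COC(=O)CC[C:2]([O:6][SiH3:5])=[CH2:9]`

`O=C(C[C:2](=[O:6])[CH2:9][SiH3:5])C(F)(F)F>>O=C(C[C:2]([O:6][SiH3:5])=[CH2:9])C(F)(F)F`

Taken from left to right as drawn, the one reaction is a 1,3-shift of a silyl group from carbon to oxygen and so is the other.

The single change between the two structures is one group: where the (methoxycarbonyl)methyl member carries a (methoxycarbonyl)methyl group, the trifluoroacetyl member carries a trifluoroacetyl group. On the left-hand side of each reaction stands a ketone: its carbonyl carbon C2 holds O6 by a double bond and is joined by a single bond to the methylene carbon C9, which bears the silyl group through Si5. On the right-hand side stands the silyl enol ether of that ketone: C9 is a terminal methylene on C2, and O6 bears the silyl group. The Si5-O6 bond is new on the right-hand side, and the Si5-C9 bond is gone. C9-C2 rises to a double bond, and C2-O6 drops to a single bond. The changed group is bonded to none of these four atoms. On both sides of each reaction it stands on a separate methylene carbon bonded to C2, so one carbon lies between the group and C2. The atom of the group joined to that carbon is a methylene carbon in the (methoxycarbonyl)methyl member and a carbonyl carbon in the trifluoroacetyl member.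

Neither the level nor the medium changes: each number is a reaction energy at B3LYP-D3(BJ)/def2-SVP in the gas phase; the structures of reactants and products were optimised once, at B3LYP-D3(BJ)/def2-SVP, and their harmonic frequencies come from that level too; a difference of 1.0 kcal/mol or less is too close to call; above that, the lower reaction energy is the more negative or less positive one; for both members the reaction energy is taken between the reactant and the product, each at its lowest located minimum, right-hand side less left-hand side; the conditions behind a free energy are an ideal gas at 1 atm for each molecule, and 298.15 K. In electronic energy the reaction energy of the (methoxycarbonyl)methyl member is -3.9 kcal/mol and that of the trifluoroacetyl member -6.0 kcal/mol; the two differ by 2.1 kcal/mol, with the trifluoroacetyl member the lower. In free energy, -2.6 kcal/mol is computed as the reaction energy of the (methoxycarbonyl)methyl member, -5.1 kcal/mol as that of the trifluoroacetyl member: a difference of 2.5 kcal/mol, and the trifluoroacetyl member lies lower. Subtracting the (methoxycarbonyl)methyl member's reaction energy from the trifluoroacetyl member's gives the energy of a formal exchange: the trifluoroacetyl member's reaction forwards, the (methoxycarbonyl)methyl member's backwards. On going from electronic energy to free energy the reaction energy of the (methoxycarbonyl)methyl member shifts by +1.3 kcal/mol, the one of the trifluoroacetyl member by +0.9 kcal/mol; the difference was -2.1 kcal/mol and becomes -2.5 kcal/mol: a change of 0.4 kcal/mol. From 185 reactions of this class 196 pairs were formed and counted: signs aside, the median is 0.5 kcal/mol for a reaction energy's shift and 0.6 kcal/mol for a difference's change, and 1.2 kcal/mol bounds the change in eight pairs out of ten; ranking is possible in electronic energy for 145 pairs: in free energy the ranking comes out the same in 136, opposite in none, too close to call in 9; this pair was itself counted. For one more pair from the class, no correction is applied: the difference in electronic energy is taken over in free energy, and eight times out of ten that misses by 1.2 kcal/mol or less; of the 145 ranked pairs the ranking survives in 136; in this class one reaction energy alone shifts no more than a difference changes: 0.5 kcal/mol against 0.6 kcal/mol in the median; agreement between the two settings is counted; the accuracy of the harmonic treatment is a separate matter. Carried over unchanged, this pair's difference would be off by 0.4 kcal/mol, within the 1.2 kcal/mol allowed; in electronic energy as in free energy, the lower reaction energy belongs to the trifluoroacetyl member.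

How often such an estimate holds was counted on some computed cases of the class; for further cases it may hold less often.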